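Which bonds form and which break in the two reactions on the board today? The first reaction is `O[CH:12]=[O:2].CC(C)[CH3:4]>>CC(C)[CH2:4][CH:12](O)[OH:2]`, and the second reaction is `C[N:5](N)[CH3:3].N/[CH:6]=[CH:11]\N>>C[N:5](N)[CH:11](N)[CH:6](N)[CH3:3]`.

In the first reaction two bonds form and one breaks, and a fourth bond changes its order. Here is the list: C12-C4 forms, O2-H4 forms, C4-H4 breaks, and C12-O2 drops to a single bond. The second reaction has the same count. C3-C6 forms, N5-C11 forms, C3-N5 breaks, and C11-C6 drops to a single bond.

Now read what those labels mean, molecule by molecule. The left side of the first reaction holds formic acid and isobutane. In formic acid, C12 is the carbonyl carbon, O2 is its carbonyl oxygen, and the same carbon carries a hydroxyl group and one hydrogen. Isobutane is a branched alkane: a central carbon with one hydrogen and three methyl groups. C4 is the carbon of one of those methyl groups, and H4 is one of its three hydrogens.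

Follow H4 through the drawing. It starts on C4 and ends on O2, and the carbonyl oxygen has become a hydroxyl group. C4 ends on C12, which joins the alkane skeleton to the carbon of the acid. What stands on the right of the arrow? A geminal diol: C12 carries two hydroxyl groups and one hydrogen, C4 has become a methylene group between C12 and the old central carbon, and the skeleton has five carbons. The carbonyl group is gone. At the transition state the reacting atoms form a ring of four atoms: C12, O2, H4 and C4.

Turn to the second reaction. Its left side holds a dimethylhydrazine and a diaminoethene. In the hydrazine, N5 carries a plain methyl group, an amino group and the methyl group whose carbon is C3. In the alkene, C6 and C11 are the two carbons of the double bond, and each bears one amino group and one hydrogen.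

Follow C3 through the drawing. It starts on N5 and ends on C6, still a methyl group. N5 ends on C11, and it keeps its plain methyl group and its amino group. On the right of the arrow you find a saturated chain: C3 on C6, C6 on C11, C11 on N5. C6 and C11 each still carry their amino group and one hydrogen, and the double bond is gone. Here too the reacting atoms form a ring of four atoms at the transition state: C3, N5, C11 and C6.

Now lay the drawings side by side. In each, a single bond comes apart and its two ends land on the two atoms of a double bond. In each, the double bond ends as a single bond, and a new bond joins carbon to carbon. The double bond joins carbon to oxygen in the first reaction and carbon to carbon in the second. The bond that comes apart joins carbon to hydrogen in the first reaction and carbon to nitrogen in the second. Beyond carbon and hydrogen, the first reaction holds oxygens and the second reaction holds nitrogens. You count seven atoms other than hydrogen in the first product and eight in the second. Look now at which atoms stand at the changing bonds: in the first reaction a hydrogen is among the atoms whose bonds form or break, in the second reaction none is; both start from two molecules and end as one; the two are paired because their electronic barriers lie within 5.0 kcal/mol, their heavy atoms within three, they share no molecule and are not of one class.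

The level is ωB97M-V/def2-TZVP on geometries from B3LYP-D3(BJ)/def2-SVP in the gas phase throughout; each barrier is counted from the separated molecules. Temperature 298.15 K; zero-point and thermal terms from a frequency calculation at B3LYP-D3(BJ)/def2-SVP.

For the first reaction, in kcal/mol: 80.1 in electronic energy, 78.1 with zero-point energy, 77.5 as an enthalpy, 89.0 as a free energy (harmonic, 1 atm), 87.5 as a free energy (low modes after Grimme, 1 M).

The second reaction's barrier in kcal/mol: electronic energy 80.7; with zero-point energy 80.0; enthalpy 79.4; free energy (harmonic, 1 atm) 93.0; free energy (low modes after Grimme, 1 M) 91.1.

At 298.15 K a move of the standard state from 1 atm to 1 M takes 1.9 kcal/mol (RT ln 24.46) off both free-energy barriers: two molecules become one saddle point in each reaction. What is left of the last step once the standard state is set aside, +0.4 in the first reaction and 0.0 kcal/mol in the second, is the low modes' treatment after Grimme.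

The two barriers, within 1.0 kcal/mol of each other in electronic energy, lie 3.6 kcal/mol apart in free energy (low modes after Grimme, 1 M), the second reaction's the higher. Zero-point energy gives -1.3, the step to enthalpy 0.0, the step to free energy -2.1 and the last step +0.4 kcal/mol to the first reaction's barrier less the second's: in sum -3.0 kcal/mol, from -0.6 kcal/mol in electronic energy to -3.6 kcal/mol in free energy (low modes after Grimme, 1 M); a plus raises the first reaction's barrier against the second's. The largest of the four parts is that of the step to free energy; among pairs of this kind (a hydrogen at the changing bonds in one reaction alone; both from two molecules to one) chosen as this one is, computed alike, in which one step leads at all, it is that step in 42 of every 100. Going from enthalpy to free energy (harmonic, 1 atm) moves the second reaction's barrier by +13.6 and the first reaction's by +11.5 kcal/mol: the second reaction's step is the higher by 2.1 kcal/mol. Of the first reaction's step of +11.5 kcal/mol from enthalpy to free energy (harmonic, 1 atm), translation gives +10.6, rotation +4.6, the vibrations -3.7 kcal/mol. The second reaction's step from enthalpy to free energy (harmonic, 1 atm), +13.6 kcal/mol, by its parts: +10.8 from translation, +5.9 from rotation, -3.1 kcal/mol from vibrations. The gap between the two steps comes from the motion of whole molecules (translation and rotation), 1.5 kcal/mol, and, the same way, from the vibrations, 0.6 kcal/mol; in 82 of 100 pairs of this kind in which this step leads the larger of the two differences comes from the motion of whole molecules. As in 67 of 100 pairs of this kind, the reaction with a hydrogen among the atoms whose bonds form or break has the lower zero-point step; this share is counted over all pairs of the kind, and asks only which zero-point step is the lower.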